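How does the group on the inner carbon of a diene change the barrier when that diene closes a ring with an aldehyde?

Let us begin with the drawing and take the formyl member as our example: `O=C[C:6]([CH:5]=[CH2:8])=[CH2:2].Fc1ccc(C[CH:7]=[O:4])cc1>>O=C[C:6]1=[CH:5][CH2:8][C@@H:7](Cc2ccc(F)cc2)[O:4][CH2:2]1`. Read the labels slowly. The diene runs C2, C6, C5, C8, and both of its ends, C2 and C8, are methylene carbons. C5 carries one hydrogen. C6 carries the group that varies, and that places the group right beside the reacting end C2 and two bonds away from the reacting end C8. The other partner, `[O:4]=[CH:7]Cc1ccc(F)cc1`, is the same in all four members. Its carbonyl carbon C7 holds one hydrogen and a methylene that leads to a benzene ring with fluorine on the far side, and O4 is its carbonyl oxygen.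

What happens is shared as well. C8-C7 forms and C2-O4 forms, and these two new bonds close a ring of six atoms: C2, C6, C5, C8, C7 and O4. In the same step C7-O4, C8-C5 and C6-C2 each drop to a single bond, while C5-C6 rises to a double bond.

Now compare the groups. The fluoro diene `[CH2:8]=[CH:5][C:6](=[CH2:2])F` and the chloro diene `[CH2:8]=[CH:5][C:6](=[CH2:2])Cl` each put a single halogen atom on C6. The formyl diene `C=CC(=C)C=O` and the trifluoromethyl diene `C=CC(=C)C(F)(F)F` each put a carbon atom there. In the formyl group that carbon bears a hydrogen and a doubly bonded oxygen, and in the trifluoromethyl group it bears three fluorines.

Before any number, you should see what a forecaster would make of these drawings alone. The forecaster argued that the diene should be as electron-rich as possible to meet the electron-poor aldehyde. The forecaster pictured positive character gathering across C5, C6 and C2. The forecaster mistakenly held that a group on C6 could push a lone pair into that positive character and so stabilize the transition state, but C6 is the middle carbon of that allyl unit, and such a charge would sit on its ends, C5 and C2. On that mistaken premise, fluorine was thought to do this best among the halogens, so the fluoro diene should come lowest. Chlorine should donate less efficiently but withdraw less strongly, and the forecaster judged that it would sit just above fluoro. The formyl group should drain the diene and raise the barrier, but the forecaster reasoned that the aldehyde oxygen could give something back to its lowered empty orbital. The trifluoromethyl group should withdraw through the bonds alone, and the forecaster expected no compensating conjugation from it. The forecaster expected that fluoro would lie below chloro and chloro below formyl, with trifluoromethyl highest.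

Now we turn to the calculation. Here the level is ωB97M-V/def2-TZVP//B3LYP-D3(BJ)/def2-SVP in the gas phase, energies are told in electronic energy and a barrier is measured from the separated molecules, save where something else is named. Each member's transition state is the exo one; the endo paths are not compared here. The blind forecast that the barriers would rise in the order the fluoro member, the chloro member, the formyl member and the trifluoromethyl member does not hold: in rising order of the barrier in electronic energy above the separated molecules at ωB97M-V/def2-TZVP//B3LYP-D3(BJ)/def2-SVP in the gas phase: the formyl member, 20.9 kcal/mol; the trifluoromethyl member, 23.0 kcal/mol; the chloro member, 26.3 kcal/mol; the fluoro member, 28.2 kcal/mol. These four values span a range of 7.3 kcal/mol between the lowest and the highest value of the barrier in electronic energy above the separated molecules at ωB97M-V/def2-TZVP//B3LYP-D3(BJ)/def2-SVP in the gas phase in the series.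

What else moves from member to member? Take the reaction energy. In rising order of the reaction energy in electronic energy between the separate, relaxed molecules of the two sides at ωB97M-V/def2-TZVP//B3LYP-D3(BJ)/def2-SVP in the gas phase: the formyl member, -32.4 kcal/mol; the trifluoromethyl member, -30.9 kcal/mol; the chloro member, -29.1 kcal/mol; the fluoro member, -26.8 kcal/mol. Does the reaction energy go along with the barrier here? Among the four members, the reaction energy between the separate, relaxed molecules of the two sides rises with the barrier in electronic energy above the separated molecules at ωB97M-V/def2-TZVP//B3LYP-D3(BJ)/def2-SVP in the gas phase.

Now look inside the transition states. The charges are IAO charges and the bond orders are of Wiberg's kind, in the IAO basis, at B3LYP-D3(BJ)/def2-SVP. The transition state is central in all four members. For the two new bonds in our example, C8-C7 has covered 43% of the way to its product bond order at the transition state of the formyl member, and C2-O4 has covered 40% of the way to its product bond order. At the transition state of the formyl member, C8-C7 and C2-O4 are about equally far along. Turning to the fluoro member, C8-C7 has covered 49% of the way to its product bond order at the transition state of the fluoro member, and C2-O4 has covered 37% of the way to its product bond order.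

Last, stay with one atom, the methylene end beside the varied group. The optimised structures carry a charge of -0.10 e on C2 at the transition state of the formyl member and a charge of -0.11 e on C2 at the transition state of the trifluoromethyl member. Beside them stand a charge of -0.13 e on C2 at the transition state of the chloro member and a charge of -0.17 e on C2 at the transition state of the fluoro member. Does the charge on C2 go along with the barrier here? Among the four members, in every pair that differs in both, the lower barrier in electronic energy above the separated molecules at ωB97M-V/def2-TZVP//B3LYP-D3(BJ)/def2-SVP in the gas phase goes with the less negative charge on C2 at the transition state; in two further pairs the barrier differs though that charge does not.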